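What do the two paths share? Both start from one molecule, `CC(=O)/[C:4]([CH:3]=[CH2:10])=[CH:5]/[CH:2]=[CH:6]\[CH3:8]`, and in both the methyl carbon C8 gives up a hydrogen, H8. Before any number, the atoms have to be placed. C8 hangs on C6, C6 is double-bonded to C2, C2 is joined to C5, and C5 is double-bonded to C4. C4 carries a carbonyl group and a vinyl group, in which C3 is double-bonded to the methylene end C10.

The fork lies in where H8 lands. One path is the one-seven hydrogen shift to EZ-alkenes, `CC(=O)/[C:4]([CH:3]=[CH2:10])=[CH:5]/[CH:2]=[CH:6]\[CH3:8]>>CC(=O)[C:4](=[CH:3]/[CH3:10])/[CH:5]=[CH:2]\[CH:6]=[CH2:8]`. Here H8-C8 breaks and H8-C10 forms. The other is the one-five hydrogen shift to Z-alkene, `C=C/[C:4](C(C)=O)=[CH:5]\[CH:2]=[CH:6]/[CH3:8]>>C=C[C@@H:4](C(C)=O)/[CH:5]=[CH:2]\[CH:6]=[CH2:8]`. Here H8-C8 breaks and H8-C4 forms.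

What has to happen along the chain can be read from the drawings. On both paths C8-C6 rises to a double bond, C6-C2 drops to a single bond, C2-C5 rises to a double bond and C5-C4 drops to a single bond. On the one-seven path the change runs on: C4-C3 rises to a double bond and C3-C10 drops to a single bond. On the one-five path the vinyl group stays as drawn, and C4 ends up bearing the former H8, the carbonyl group, the vinyl group and C5.

The drawings give the two ends of each path and leave everything between them open. What does each transition state look like? How high does each barrier stand over the shared reactant? What separates the two products in energy? Each of these needs its own answer.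

Start with the geometry of the one-seven path, where the hydrogen travels between C8 and C10. Its saddle point shows H8-C10 at 1.37 Å and H8-C8 at 1.38 Å at the transition state of the one-seven hydrogen shift to EZ-alkenes path. A second measure comes in here: by bond order is meant the Wiberg bond order in the IAO basis, at B3LYP-D3(BJ)/def2-SVP. What does that measure say of the two bonds to H8 on this path? H8-C10 stands at 48% of its change in bond order at the transition state of the one-seven hydrogen shift to EZ-alkenes path, and H8-C8 stands at 52% of its change in bond order.

The same two questions go to the one-five path, where the hydrogen travels between C8 and C4. Its saddle point shows H8-C4 at 1.46 Å and H8-C8 at 1.44 Å at the transition state of the one-five hydrogen shift to Z-alkene path. And the bond orders? H8-C4 stands at 48% of its change in bond order, and H8-C8 stands at 54% of its change in bond order.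

Geometry alone leaves the energies unknown, and these need a stated footing: energies are given in electronic energy at ωB97M-V/def2-TZVP//B3LYP-D3(BJ)/def2-SVP in the gas phase and a barrier is counted from the reactant at its lowest located minimum, unless something else is named. From the shared zero, what does each path come to? Going from the one-five hydrogen shift to Z-alkene path to the one-seven hydrogen shift to EZ-alkenes path lowers the barrier in electronic energy above the reactant at its lowest located minimum at ωB97M-V/def2-TZVP//B3LYP-D3(BJ)/def2-SVP in the gas phase by 14.5 kcal/mol, from 39.7 kcal/mol to 25.2 kcal/mol. Which path do these two barriers point to? The one-seven hydrogen shift to EZ-alkenes path is favoured over the one-five hydrogen shift to Z-alkene path, of the paths computed. What of the products? The reaction energy in electronic energy between the reactant and the product, each at its lowest located minimum at ωB97M-V/def2-TZVP//B3LYP-D3(BJ)/def2-SVP in the gas phase on the one-seven hydrogen shift to EZ-alkenes path, -2.6 kcal/mol, is lower than that on the one-five hydrogen shift to Z-alkene path, 4.3 kcal/mol.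

A sceptic still wants to see what separates the two saddle points, one question at a time. What about the bond that both paths break? H8-C8 at the transition state of the one-five hydrogen shift to Z-alkene path, 1.44 Å, is longer than that bond at the transition state of the one-seven hydrogen shift to EZ-alkenes path, 1.38 Å. Does the bond order tell that story as well? The share of its change in bond order that H8-C8 has made at the transition state of the one-five hydrogen shift to Z-alkene path, 54%, and that at the transition state of the one-seven hydrogen shift to EZ-alkenes path, 52%, are about the same. Does one of the two bonds to H8 run ahead on the one-seven path? H8-C8 and H8-C10 are about equally far along at the transition state of the one-seven hydrogen shift to EZ-alkenes path. Where along its path does each saddle point lie? The transition state is central in both paths.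

One check remains: how far does the gap between the barriers hang on the method? The barrier in electronic energy above the reactant at its lowest located minimum at B3LYP-D3(BJ)/def2-SVP in the gas phase on the one-seven hydrogen shift to EZ-alkenes path, 19.2 kcal/mol, is lower than that on the one-five hydrogen shift to Z-alkene path, 38.0 kcal/mol.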